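Look at the drawing before anything else, and take the two partners one at a time. On the left stands `CCC[NH2+:8][BH3-:9]`. You see N8 carrying a propyl chain and the hydrogen H8, and bonded to B9, which carries H9 and two further hydrogens. N8 has a formal plus charge, B9 a formal minus charge. Beside it stands `[CH2:4]=[O:2]`: C4 carries two hydrogens and a double bond to O2, and O2 carries no hydrogen at all. Now write the whole thing out: `CCC[NH2+:8][BH3-:9].[CH2:4]=[O:2]>>CCC[NH:8][BH2:9].[CH3:4][OH:2]`. As drawn, from left to right, this step is a transfer of two hydrogens from an amine borane to a carbonyl group. Compare the two sides and you can read off the bonds that change. H8-O2 and H9-C4 form; H8-N8 and B9-H9 break. So H8 passes from N8 to O2, and H9 passes from B9 to C4. On the right-hand side you find N8 and B9 still bonded, neither with a formal charge. N8 keeps its propyl chain and one hydrogen, B9 keeps two hydrogens, C4 has three hydrogens and a single bond to O2, and O2 carries the former H8.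

Two conventions for you to note. What follows is electronic energy at B3LYP-D3(BJ)/def2-SVP in the gas phase wherever nothing else is named, with each barrier counted from the complex of the two partners. And by bond order is meant the Wiberg bond order in the IAO basis. The drawing leaves three things open: where the transition state lies, how high it stands, and how far the bond changes have come there.

Now walk the path from the reactant end, and keep your eye on H8 and H9. In the calculation, at 2% of the stretch of the path in which the bonds change the electronic energy at B3LYP-D3(BJ)/def2-SVP in the gas phase is 3.5 kcal/mol above the complex of the two partners, with H8-O2 at 1.76 Å (bond order 0.08), H9-C4 at 2.01 Å (0.08), H8-N8 at 1.04 Å (0.81), B9-H9 at 1.24 Å (0.88). You want the top of the climb next. Where does the transition state lie? The transition state comes at 40% of the stretch of the path in which the bonds change. How high does it stand? The climb comes out as a barrier in electronic energy above the complex of the two partners at B3LYP-D3(BJ)/def2-SVP in the gas phase that comes to 8.1 kcal/mol, with a barrier in electronic energy above the complex of the two partners at ωB97M-V/def2-TZVP//B3LYP-D3(BJ)/def2-SVP in the gas phase that comes to 12.3 kcal/mol beside it. How far have the bond changes come at that point? Judged by how far the bond changes have come at the transition state, 36% on average (under 40% early, over 60% late), the transition state is early; the per cent of the stretch says where it lies on the way, which is another measure. Along the path the bonds change in one stage.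

Go on along the path, still with your eye on H8 and H9: at 100% of the stretch of the path in which the bonds change the electronic energy at B3LYP-D3(BJ)/def2-SVP in the gas phase is 15.1 kcal/mol below the complex of the two partners, with H8-O2 at 0.97 Å (bond order 0.80), H9-C4 at 1.11 Å (0.92), H8-N8 at 1.89 Å (0.07), B9-H9 at 2.11 Å (0.04). Note that at 100% of that stretch the path is not yet at its end: the energy there lies 5.2 kcal/mol above the minimum at the product end of the path. The calculation gives a reaction energy in electronic energy between the minima at the two ends of the path at B3LYP-D3(BJ)/def2-SVP in the gas phase that comes to -20.3 kcal/mol.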